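`FC(F)(F)[C:7]([CH:9]=[CH2:6])=[CH2:2].O=C1C=C(Br)C(=O)[CH:1]=[CH:8]1`

The question is which quantity changes from member to member along with the barrier in a series of four cycloadditions that differ in the group on C7.

Two new bonds have to form in every member: C6-C8 and C2-C1. No bond breaks outright. C6-C9 drops to a single bond, C7-C2 drops to a single bond, C8-C1 drops to a single bond, and C9-C7 rises to a double bond. The reacting atoms form a ring of six atoms, running C6, C9, C7, C2, C1, C8 and back to C6. Written out with its labels, the trifluoromethyl member is `FC(F)(F)[C:7]([CH:9]=[CH2:6])=[CH2:2].O=C1C=C(Br)C(=O)[CH:1]=[CH:8]1>>O=C1C=C(Br)C(=O)[C@H:1]2[CH2:2][C:7](C(F)(F)F)=[CH:9][CH2:6][C@@H:8]12`. The drawn product carries a six-membered ring that shares its C1 and C8 atoms with the ring of the other reactant. In that new ring C2 and C6 are methylene carbons, C1 and C8 each bear one hydrogen, and C9 keeps its one hydrogen.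

One ring partner serves all four members: `O=C1[CH:8]=[CH:1]C(=O)C(Br)=C1`. C1 and C8 each carry one hydrogen and are each bonded to a carbonyl carbon. The bromine sits on the other carbon-carbon double bond of the ring, the one that stays out of the reaction. The carbonyl carbon on C1 is bonded to the carbon with the bromine, and the carbonyl carbon on C8 is bonded to a ring carbon with a hydrogen.

What varies is the diene: `[CH2:6]=[CH:9][C:7](=[CH2:2])C(F)(F)F` in the trifluoromethyl member, `[CH2:6]=[CH:9][C:7](=[CH2:2])OC` in the methoxy member, `[CH2:6]=[CH:9][C:7](=[CH2:2])F` in the fluoro member and `[CH2:6]=[CH:9][C:7](=[CH2:2])Cl` in the chloro member. In each of them the varied group stands on C7, an inner carbon of the diene, bonded to C2 and C9. C2 is therefore a direct neighbour of the carbon with the group, and C6 lies two bonds from that carbon. C2 is the end that bonds to C1, and C6 is the end that bonds to C8. In the drawn product the group stands on the ring double bond between C7 and C9.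

The atom that joins the group to C7 sorts the members into three kinds: carbon in the trifluoromethyl member, oxygen in the methoxy member, and a halogen in the fluoro and chloro members. The methoxy group carries a methyl carbon on its oxygen, and the trifluoromethyl group carries three fluorine atoms on its carbon. The fluoro and chloro groups are single atoms.

Several things remain open. How high is each barrier? Does the reaction energy change along with it? How long are the two new bonds at the transition state, and what charge does C2 carry there?

For the energies that come now, what follows is electronic energy at ωB97M-V/def2-TZVP on geometries from B3LYP-D3(BJ)/def2-SVP in the gas phase wherever nothing else is named, with each barrier counted from the separated molecules. Each member's transition state is the exo one; the endo paths are not compared here. Take the members with carbon and oxygen on C7 as one pair: the barrier in electronic energy above the separated molecules at ωB97M-V/def2-TZVP//B3LYP-D3(BJ)/def2-SVP in the gas phase for the methoxy member, 16.5 kcal/mol, is higher than that for the trifluoromethyl member, 14.9 kcal/mol. The fluoro and chloro members make up the other pair: the barrier in electronic energy above the separated molecules at ωB97M-V/def2-TZVP//B3LYP-D3(BJ)/def2-SVP in the gas phase for the fluoro member, 17.1 kcal/mol, is higher than that for the chloro member, 16.0 kcal/mol. Across all four, the calculation finds a range of 2.2 kcal/mol between the lowest and the highest value of the barrier in electronic energy above the separated molecules at ωB97M-V/def2-TZVP//B3LYP-D3(BJ)/def2-SVP in the gas phase in the series.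

Does the reaction energy change along with these barriers? The computed reactions line up in rising order of the reaction energy in electronic energy between the separate, relaxed molecules of the two sides at ωB97M-V/def2-TZVP//B3LYP-D3(BJ)/def2-SVP in the gas phase: the trifluoromethyl member, -47.9 kcal/mol; the chloro member, -45.8 kcal/mol, and the methoxy member, -45.6 kcal/mol, and the fluoro member, -44.9 kcal/mol, about the same.

The next questions concern the transition states, where the charges are IAO charges and the bond orders are of Wiberg's kind, in the IAO basis, at B3LYP-D3(BJ)/def2-SVP. How far has the reaction come at that point? The transition state is early in all four members.

How long are the new bonds there? Across the series, the optimised structures place C2-C1, the bond beside the varied group, in rising order of the length of C2-C1 at the transition state: the methoxy member, 2.18 Å; the chloro member, 2.23 Å, and the fluoro member, 2.24 Å, and the trifluoromethyl member, 2.25 Å, about the same. Each member's pair of new bonds can also be set side by side. C6-C8 at the transition state of the methoxy member, 2.27 Å, is longer than C2-C1, 2.18 Å, and C6-C8 at the transition state of the chloro member, 2.28 Å, is longer than C2-C1, 2.23 Å. C6-C8 at the transition state of the fluoro member, 2.26 Å, and C2-C1, 2.24 Å, are about the same; here C2-C1 and C6-C8 are about equally far along at the transition state of the fluoro member. The remaining member shows C6-C8 at 2.28 Å and C2-C1 at 2.25 Å at the transition state of the trifluoromethyl member, and C2-C1 and C6-C8 are about equally far along at the transition state of the trifluoromethyl member.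

C2 is the diene end next to the carbon with the group, and its charge can be taken member by member. The two members with carbon and oxygen on C7 have C2 with a charge of -0.22 e at the transition state of the trifluoromethyl member and C2 with a charge of -0.31 e at the transition state of the methoxy member. The other two have C2 with a charge of -0.29 e at the transition state of the fluoro member and C2 with a charge of -0.25 e at the transition state of the chloro member.

Does the barrier go with the charge on C2?

Among the four members, in every pair except the methoxy and fluoro members, which lie close in both, the lower barrier in electronic energy above the separated molecules at ωB97M-V/def2-TZVP//B3LYP-D3(BJ)/def2-SVP in the gas phase goes with the less negative charge on C2 at the transition state.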